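`[CH2:1]=[N+:2]=[N-:7].C[C:9](C)=[CH:8]C=O`

Let us start with the bonds. C1-C9 forms and N7-C8 forms, and these two join `[CH2:1]=[N+:2]=[N-:7]` to `C[C:9](C)=[CH:8]C=O`. In the drawn structures, C1-N2 drops to a single bond and C9-C8 drops to a single bond as well. C1 is the methylene end of the three-atom partner and N7 is its terminal nitrogen. C9 carries the two methyl groups, and C8 carries the aldehyde group. What we draw on the right of the board is `C[C:9]1(C)[CH2:1][N:2]=[N:7][C@@H:8]1C=O`, where C8 has become a stereocentre.

At the saddle point the reacting atoms C1, N2, N7, C8 and C9 form a ring of five atoms, and the aldehyde's carbonyl group is s-cis to the reacting C9-C8 double bond. That saddle point and the minima on both sides of it were optimised at B3LYP-D3(BJ)/def2-SVP in the gas phase; all other levels on our board are single points on those structures.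

Now we need energies, and a convention for them: what follows is electronic energy at B3LYP-D3(BJ)/def2-SVP in the gas phase wherever nothing else is named, with each barrier counted from the separated molecules. How high is the climb to this five-atom ring, and where does the product lie? For the climb, the optimisation's own level returns a barrier of 10.4 kcal/mol in electronic energy above the separated molecules at B3LYP-D3(BJ)/def2-SVP in the gas phase. For the other side of the arrow we write down a reaction energy in electronic energy between the separate, relaxed molecules of the two sides at B3LYP-D3(BJ)/def2-SVP in the gas phase that comes to -23.5 kcal/mol.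

What does the number look like elsewhere? We go through the names in order, keeping the basis set for the moment. Our next entry is a barrier of 17.9 kcal/mol in electronic energy above the separated molecules at B3LYP/def2-SVP//B3LYP-D3(BJ)/def2-SVP in the gas phase. Put against the geometry's own level, going from B3LYP-D3(BJ)/def2-SVP to B3LYP/def2-SVP//B3LYP-D3(BJ)/def2-SVP, in electronic energy in the gas phase, raises the barrier, counted from the separated molecules, by 7.4 kcal/mol. The product side comes with a reaction energy in electronic energy between the separate, relaxed molecules of the two sides at B3LYP/def2-SVP//B3LYP-D3(BJ)/def2-SVP in the gas phase that comes to -16.5 kcal/mol.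

Then we turn to the next name on the board, and the single points deliver a barrier of 13.3 kcal/mol in electronic energy above the separated molecules at ωB97X-D/def2-SVP//B3LYP-D3(BJ)/def2-SVP in the gas phase. Here going from B3LYP-D3(BJ)/def2-SVP to ωB97X-D/def2-SVP//B3LYP-D3(BJ)/def2-SVP, in electronic energy in the gas phase, raises the barrier, counted from the separated molecules, by 2.8 kcal/mol. Across the arrow we note a reaction energy in electronic energy between the separate, relaxed molecules of the two sides at ωB97X-D/def2-SVP//B3LYP-D3(BJ)/def2-SVP in the gas phase that comes to -31.5 kcal/mol.

One entry remains, with the other basis set, and for it we have a barrier of 13.0 kcal/mol in electronic energy above the separated molecules at ωB97X-D/6-311+G(d,p)//B3LYP-D3(BJ)/def2-SVP in the gas phase. Its product side has a reaction energy in electronic energy between the separate, relaxed molecules of the two sides at ωB97X-D/6-311+G(d,p)//B3LYP-D3(BJ)/def2-SVP in the gas phase that comes to -31.5 kcal/mol. Set beside where we began, going from B3LYP-D3(BJ)/def2-SVP to ωB97X-D/6-311+G(d,p)//B3LYP-D3(BJ)/def2-SVP, in electronic energy in the gas phase, raises the barrier, counted from the separated molecules, by 2.5 kcal/mol.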